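`CC(C)(C)/[C:5](=[N:2]\C)[N:8]=[N+:7]=[N-:4]>>CC(C)(C)[c:5]1[n:2](C)[n:4][n:7][n:8]1`

`C/[N:2]=[C:5](\c1cccnc1)[N:8]=[N+:7]=[N-:4]>>C[n:2]1[c:5](-c2cccnc2)[n:8][n:7][n:4]1`

The two reactions drawn here belong to one class: read from left to right, each is an azide-tetrazole ring closure.

Same in both: a methyl group on N2, a double bond from N2 to C5, and an azide chain on C5 that runs through N8 and N7 to the free end, N4. Each reactant is an open chain, with a formal plus charge on N7 and a formal minus charge on N4. Each closes on itself: N2-N4 forms, joining the methyl-bearing nitrogen to the azide's end. No bond breaks in the drawing. With the product written in localised bonds, C5-N8 rises to a double bond, and N2-C5 and N7-N8 each drop to a single bond.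

The one changed group stands on C5. The tert-butyl member has a tert-butyl group there, joined through its central carbon. The 3-pyridyl member has a 3-pyridyl ring there, joined through a ring carbon two bonds away from the pyridine nitrogen. The group's atom, C5, holds both N2 and N8, and it stands next to N2, one end of the new bond. Each product is a neutral five-membered tetrazole ring of C5, N2, N4, N7 and N8, with the methyl group on N2 and the member's group on C5.

At 1.0 kcal/mol or less a gap counts as too close to call; all barriers here are electronic energies from one level, B3LYP-D3(BJ)/def2-SVP; the geometries come from the gas phase for both media; either member's barrier starts from the reactant at its lowest located minimum.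

In the gas phase the calculation gives 11.7 kcal/mol for the tert-butyl member and 13.0 kcal/mol for the 3-pyridyl member, a gap of 1.3 kcal/mol with the tert-butyl member as the lower.

In a conductor-like polarizable continuum model of acetonitrile the barrier is 10.9 kcal/mol for the tert-butyl member and 12.6 kcal/mol for the 3-pyridyl member: the tert-butyl member has the lower one, by 1.7 kcal/mol.

Between the gas phase and the conductor-like model of acetonitrile the two barriers move by -0.8 kcal/mol (the tert-butyl member) and -0.4 kcal/mol (the 3-pyridyl member); the gap between the two, counted as the 3-pyridyl member's barrier less the tert-butyl member's, changes from +1.3 kcal/mol to +1.7 kcal/mol, by 0.4 kcal/mol.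

With 424 pairs of 368 reactions of this class counted, a gap moves by 0.3 kcal/mol in the median where a barrier moves by 1.0 kcal/mol (sizes alone), and by 0.5 kcal/mol or less in eight pairs of ten; 82 of the pairs have a gap that is called in the gas phase: in the conductor-like model of acetonitrile the order is kept in 59 of these, turned round in none and too close to call in 23; the count holds this pair too.

As for a further pair of this class, the gap in the gas phase carries over to the conductor-like model of acetonitrile as it is, within 0.5 kcal/mol in eight cases of ten; against a gap's 0.3 kcal/mol, a barrier's own median move is 1.0 kcal/mol: twice as much or more; the 0.5 kcal/mol comes from the spread of the gaps' moves and holds nothing of the error of the continuum model.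

Here the gap moves by 0.4 kcal/mol and so lies within the 0.5 kcal/mol that eight of ten keep; and the order stands: the lower barrier is the tert-butyl member's in the gas phase and in the conductor-like model of acetonitrile.

How often such an estimate holds was counted on some computed cases of the class; for further cases it may hold less often.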